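Start with what the forecaster had in front of it: the structures, the bonds that change, the level and the medium. It had no energy, no length and no bond order from the calculation. Here is the drawing it worked from, and you should read it the same way: `CC(=O)[C:11]1=[CH:9][C@H:1]2[CH:5]=[C:10](c3ccccc3)[C@@H:4]1[C:2](=O)[O:3]2>>O=[C:2]=[O:3].CC(=O)[c:11]1[cH:4][c:10](-c2ccccc2)[cH:5][cH:1][cH:9]1`.

The step drawn here, read from left to right, is a retro-Diels-Alder loss of carbon dioxide from the bicyclic adduct of a 2-pyrone and an alkyne.

What can you read off the drawing? The reactant holds a six-membered carbocycle. Going round it, you pass C4, C10, C5, C1, C9 and C11, with double bonds drawn at C10-C5 and C11-C9. An acetyl group sits on C11 and a phenyl group on C10. A bridge of two atoms, the carbonyl carbon C2 and the oxygen O3, joins C4 to C1. Two bonds break, C4-C2 and C1-O3, and the bridge leaves as carbon dioxide. The ring that remains is a benzene ring bearing both groups.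

What would somebody make of this with no computer at hand? The forecaster reasoned that the driving force would be large, with a small molecule lost and a benzene ring gained. It concluded that the transition state should come early and should look like the bicyclic reactant. The forecaster argued that the acetyl and phenyl groups should ease the climb through conjugation. It expected a barrier that gentle heating could pass. The forecaster thought that the carbon-oxygen bond would be the weaker and more polar one, and that C1-O3 should stretch further than C4-C2.

Now for the calculation. From here on, energies are given in free energy (harmonic, 1 atm) at ωB97M-V/def2-TZVP//B3LYP-D3(BJ)/def2-SVP in the gas phase, unless something else is named, and a barrier is counted from the minimum at the reactant end of the path. How high is the climb? Keeping the structures of the saddle point and of the minima on both sides as B3LYP-D3(BJ)/def2-SVP gave them, the barrier in free energy (harmonic, 1 atm) above the minimum at the reactant end of the path in the gas phase is 11.5 kcal/mol at B3LYP-D3(BJ)/def2-SVP, 10.6 kcal/mol at B3LYP-D3(BJ)/6-31G(d), 10.0 kcal/mol at B3LYP-D3(BJ)/def2-TZVP, 16.7 kcal/mol at M06-2X/6-311+G(d,p) and 16.5 kcal/mol at ωB97M-V/def2-TZVP. The blind forecast of 23.0 kcal/mol for the barrier in free energy (harmonic, 1 atm) above the minimum at the reactant end of the path at ωB97M-V/def2-TZVP//B3LYP-D3(BJ)/def2-SVP in the gas phase was 6.5 kcal/mol too high. Over the whole step, the calculation arrives at a reaction energy in free energy (harmonic, 1 atm) between the minima at the two ends of the path at ωB97M-V/def2-TZVP//B3LYP-D3(BJ)/def2-SVP in the gas phase that comes to -52.1 kcal/mol.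

Next comes the saddle point itself, which has a single imaginary frequency of 502i cm-1. Take the bond from the ring to the carbonyl carbon first: the path runs from a C4-C2 distance of 1.54 Å at the reactant end of the path to a C4-C2 distance of 1.70 Å at the transition state. The forecast of 2.05 Å for C4-C2 was 0.35 Å too long. On the oxygen side of the bridge, the structures give a C1-O3 distance of 1.47 Å at the reactant end of the path and then a C1-O3 distance of 1.94 Å at the transition state. The forecast of 2.25 Å for C1-O3 was 0.31 Å too long.

Now turn from distances to bonding, where the charges are IAO charges and the bond orders are of Wiberg's kind, in the IAO basis, at B3LYP-D3(BJ)/def2-SVP. At the saddle point you find a bond order of 0.70 for C4-C2 at the transition state and a bond order of 0.45 for C1-O3. And the ring? Its drawn double bonds stand at a bond order of 1.61 for C10-C5 and a bond order of 1.66 for C11-C9. Around C1, the computed structure has a bond order of 1.19 for C5-C1 and a bond order of 1.15 for C1-C9. What does the motion across the saddle look like? Of the stretching of the two breaking bonds in the imaginary mode, C4-C2 makes up 36%. How far has each breaking bond come? C4-C2 stands at 23% of its change in bond order at the transition state. C1-O3 stands at 50% of its change in bond order. On average the two breaking bonds stand at 36% of their change in bond order. The blind forecast that the transition state would be early holds: this is an early transition state.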